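Read from the structures, `Clc1ccc(/[CH:1]=[CH:2]/[CH2:8][N:5]=[N+:6]=[N-:7])cc1>>Clc1ccc([C@@H:1]([N:7]=[N+:6]=[N-:5])[CH:2]=[CH2:8])cc1` has a para-chlorophenyl ring on C1 and an azide group on C8. In the reactant, C1 also carries one hydrogen and is joined by a trans double bond to C2. C2 carries one hydrogen and the methylene carbon C8. The azide group is attached to C8 through N5, and its nitrogen atoms run N5, N6, N7, with a formal positive charge on the central N6 and a formal negative charge on the terminal N7. The chlorine stands on the ring para to C1 and is remote from the labelled chain. As drawn, from left to right, this step is a [3,3]-sigmatropic shift of an allylic azide (Winstein rearrangement).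

The labelled atoms form an open chain of six, running C1, C2, C8, N5, N6, N7, and its two ends, C1 and N7, are unbonded in the reactant. One bond forms and one breaks. N7-C1 forms, joining the terminal nitrogen to the carbon that bears the aryl ring, and N5-C8 breaks, releasing the methylene carbon from nitrogen. In the same step, C2-C1 drops to a single bond and C8-C2 rises to a double bond. The three nitrogen atoms are drawn with the same pattern of double bonds on both sides of the arrow, but their ends exchange roles: N7 is now the nitrogen bonded to carbon, and N5 is the terminal nitrogen with the formal negative charge. New in the product is a terminal vinyl group, made up of C2 and C8. C1 now bears four different groups, namely hydrogen, the aryl ring, the azide and the vinyl group, and it is drawn as a stereocentre of defined configuration.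

Barriers from the reactant at its lowest located minimum, in electronic energy, in the gas phase, on geometries optimised at B3LYP-D3(BJ)/def2-SVP. From B3LYP-D3(BJ)/def2-SVP to B3LYP-D3(BJ)/def2-TZVP this step's barrier goes from 25.3 kcal/mol to 22.8 kcal/mol: by -2.5 kcal/mol. Over 54 steps of the class, computed alike, that change has a median of -2.3 kcal/mol; its middle eight tenths run from -2.6 kcal/mol to -1.6 kcal/mol: this step lies inside that span. In eight of ten or more of these steps the class's median, added to the barrier at B3LYP-D3(BJ)/def2-SVP, gave the barrier at B3LYP-D3(BJ)/def2-TZVP to within 0.7 kcal/mol: on a next step of the class computed alike allow for that much. This step's own sum, 23.0 kcal/mol, misses its barrier at B3LYP-D3(BJ)/def2-TZVP by 0.2 kcal/mol: within the allowance; without the median added the miss is 2.5 kcal/mol; this step is itself among the 54 steps counted.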